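`C[C:5](=[CH2:9])[CH-:2][N+:6]#[C:1]c1ccccc1`

A: One bond has to be made, C1-C9, and none is drawn as broken: `C[C:5](=[CH2:9])[CH-:2][N+:6]#[C:1]c1ccccc1>>C[C:5]1=[CH:2][N:6]=[C:1](c2ccccc2)[CH2:9]1`.

B: What else changes in the drawing?

A: C5-C9 drops to a single bond and C2-C5 rises to a double bond. C1-N6 is drawn triple in the reactant and double in the product. C2 and N6 carry formal charges in the reactant and none in the product.

B: Which atoms meet?

A: The methylene end C9 reaches C1, the carbon that bears the phenyl group, and the methyl group stays on C5.

B: And the product as a whole?

A: It holds a five-membered ring and is neutral as drawn.

A: As drawn, from left to right, this step is a 1,5-electrocyclisation of a C-vinyl nitrile ylide.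

B: Then the open questions. How high is the saddle point, which number earns the name barrier, and does the answer move when the kind of energy changes?

A: Start with the convention: the level is ωB97M-V/def2-TZVP//B3LYP-D3(BJ)/def2-SVP in the gas phase and the energies are given in electronic energy, unless something else is named; a barrier is counted from the reactant at its lowest located minimum. The calculation finds a 10.7 kcal/mol barrier above the reactant at its lowest located minimum, in electronic energy at ωB97M-V/def2-TZVP//B3LYP-D3(BJ)/def2-SVP in the gas phase.

B: That is the bare electronic number. Where does the step stand once the vibrations enter, beginning with the zero-point energy?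

A: With zero-point energy included, the computed step has a 10.3 kcal/mol barrier above the reactant at its lowest located minimum, in electronic energy with zero-point energy at ωB97M-V/def2-TZVP//B3LYP-D3(BJ)/def2-SVP in the gas phase.

B: And as an enthalpy?

A: As an enthalpy, the step carries a 9.8 kcal/mol barrier above the reactant at its lowest located minimum, in enthalpy at ωB97M-V/def2-TZVP//B3LYP-D3(BJ)/def2-SVP in the gas phase.

B: Now the free energy, with every mode harmonic.

A: For this kind of energy the step shows an 11.5 kcal/mol barrier above the reactant at its lowest located minimum, in free energy (harmonic, 1 atm) at ωB97M-V/def2-TZVP//B3LYP-D3(BJ)/def2-SVP in the gas phase.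

B: What of the low modes?

A: Treated after Grimme, they give a 10.9 kcal/mol barrier above the reactant at its lowest located minimum, in free energy (low modes after Grimme, 1 atm) at ωB97M-V/def2-TZVP//B3LYP-D3(BJ)/def2-SVP in the gas phase.

B: And the shift for that swap at the level of the geometries?

A: The barrier, counted from the reactant at its lowest located minimum, moves by 0.2 kcal/mol, which counts as about the same, when free energy (low modes after Grimme, 1 atm) takes the place of electronic energy at B3LYP-D3(BJ)/def2-SVP in the gas phase.

B: One choice remains, the standard state. What is it?

A: The standard state of a free energy for a dissolved species is the reference concentration at which that species is taken to stand.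

B: Take that reference for the harmonic free energy.

A: The step then has an 11.5 kcal/mol barrier above the reactant at its lowest located minimum, in free energy (harmonic, 1 M) at ωB97M-V/def2-TZVP//B3LYP-D3(BJ)/def2-SVP in the gas phase.

B: And for the low modes after Grimme?

A: There the step has a 10.9 kcal/mol barrier above the reactant at its lowest located minimum, in free energy (low modes after Grimme, 1 M) at ωB97M-V/def2-TZVP//B3LYP-D3(BJ)/def2-SVP in the gas phase.

B: Where does the step lead?

A: The step has a reaction energy of -51.2 kcal/mol between the minima at the two ends of the path, in electronic energy at ωB97M-V/def2-TZVP//B3LYP-D3(BJ)/def2-SVP in the gas phase. The same path shows a reaction energy of -44.0 kcal/mol between the minima at the two ends of the path, in electronic energy at B3LYP-D3(BJ)/def2-SVP in the gas phase.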